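`CC(=O)OC[C:7](=O)[O:5]/[C:4](C)=[CH:3]\[C:1](C(F)(F)F)=[O:6]>>CC(=O)OC[C:7](=O)[O:6]/[C:1](C(F)(F)F)=[CH:3]\[C:4](C)=[O:5]`

`C/[C:4](=[CH:3]/[C:1](C(F)(F)F)=[O:6])[O:5][C:7](=O)c1ccccc1F>>C[C:4](/[CH:3]=[C:1](/C(F)(F)F)[O:6][C:7](=O)c1ccccc1F)=[O:5]`

The pair shown is made of two reactions of a single class: from left to right as drawn, a 1,5-shift of an acyl group between the two oxygens of an enol ester of a 1,3-dicarbonyl compound each time.

Both reactions share one framework: the atoms O5, C4, C3, C1 and O6 form an open chain, with a methyl group on C4 and a trifluoromethyl group on C1, and the acyl carbon C7 bears a carbonyl oxygen. On the left-hand side of each reaction stands an enol ester in which C7 is bonded to O5, C3 and C4 are joined by a double bond, and O6 is the ketone oxygen on C1. On the right-hand side stands an isomeric enol ester. In both reactions O6-C7 is the new bond and O5-C7 is lost. C1-C3 rises to a double bond, C3-C4 drops to a single bond, C4-O5 rises to a double bond, and O6-C1 drops to a single bond. The one group that is changed stands on C7: the acetoxymethyl member carries an acetoxymethyl group there, and the 2-fluorophenyl member a 2-fluorophenyl group. On each side the group is bonded directly to C7, an atom whose bonds change. It is attached through a methylene carbon in the acetoxymethyl member and through a ring carbon in the 2-fluorophenyl member, where the fluorine stands on the neighbouring ring carbon.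

Either member's reaction energy is a difference between the reactant and the product, each at its lowest located minimum: right-hand side less left-hand side; a difference of 1.0 kcal/mol or less is too close to call; above that, the lower reaction energy is the more negative or less positive one; the structures of reactants and products were optimised once, at B3LYP-D3(BJ)/def2-SVP, and both levels use them; what is compared throughout is the electronic reaction energy in the gas phase. The acetoxymethyl member's reaction energy at B3LYP-D3(BJ)/def2-SVP amounts to -0.8 kcal/mol, the 2-fluorophenyl member's to 0.6 kcal/mol; the difference comes to 1.4 kcal/mol, and the lower value belongs to the acetoxymethyl member. At ωB97M-V/def2-TZVP the reaction energy of the acetoxymethyl member is -2.0 kcal/mol and that of the 2-fluorophenyl member 0.3 kcal/mol; the two differ by 2.3 kcal/mol, with the acetoxymethyl member the lower. Run the 2-fluorophenyl member's reaction forwards and the acetoxymethyl member's backwards, on paper: the energy of that exchange is the 2-fluorophenyl member's reaction energy less the acetoxymethyl member's. The shifts from B3LYP-D3(BJ)/def2-SVP to ωB97M-V/def2-TZVP are -1.2 kcal/mol (the acetoxymethyl member) and -0.3 kcal/mol (the 2-fluorophenyl member); the difference reads +1.4 kcal/mol at B3LYP-D3(BJ)/def2-SVP and +2.3 kcal/mol at ωB97M-V/def2-TZVP and so changes by 0.9 kcal/mol. From 234 reactions of this class 310 pairs were formed and counted: signs aside, the median is 0.3 kcal/mol for a reaction energy's shift and 0.3 kcal/mol for a difference's change, and 0.8 kcal/mol bounds the change in eight pairs out of ten; 83 pairs can be ranked at B3LYP-D3(BJ)/def2-SVP, and at ωB97M-V/def2-TZVP the ranking is unchanged in 56, reversed in none and lost, as too close, in 27; this pair is part of that count. If a further pair from the class is to be judged, the difference at B3LYP-D3(BJ)/def2-SVP serves as the estimate at ωB97M-V/def2-TZVP, to within 0.8 kcal/mol eight times out of ten; the lower member stays the lower in 56 of 83 pairs that can be ranked; single reaction energies are shifted no more than differences in this class: 0.3 kcal/mol against 0.3 kcal/mol in the median; the counts compare one setting with the other and give no verdict on either level. In this pair the difference changes by 0.9 kcal/mol, outside the rule's 0.8 kcal/mol; at B3LYP-D3(BJ)/def2-SVP as at ωB97M-V/def2-TZVP, the lower reaction energy belongs to the acetoxymethyl member.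

How often such an estimate holds was counted on some computed cases of the class; for further cases it may hold less often.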